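Let us put the whole step on the board, with every reacting heavy atom labelled: `CCC[CH2:3][OH:8].C1CC[C:5](=[O:9])C1>>CCC[CH:3]=[O:8].C1CC[CH:5]([OH:9])C1`. We need H3-C5 and H8-O9 to form, and we need H3-C3 and O8-H8 to break. On the left, C3 stands at the end of a chain of four carbons and carries O8, and C5 stands in a ring of five carbons and carries O9. H3 has to travel from C3 to C5, and H8 has to travel from O8 to O9. C3-O8 rises to a double bond, and C5-O9 drops to a single bond. The step drawn here, read from left to right, is an uncatalysed transfer of two hydrogens from an alcohol to a carbonyl group.

We find the saddle point and the minima on both sides by optimisation at B3LYP-D3(BJ)/def2-SVP in gas phase, and every other level on our board is a single point on those structures. Three questions are open. How high does the saddle point stand above the two separated molecules? How far does that height differ from one level to another? And what separates the two sides of the step from end to end?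

One convention for the board: what follows is electronic energy at B3LYP-D3(BJ)/def2-SVP in the gas phase, with each barrier counted from the separated molecules, wherever nothing else is named.

We hold the structures still and change the single-point level one column at a time, beginning with the shifts. Going from B3LYP-D3(BJ)/def2-SVP to B3LYP/6-31G(d)//B3LYP-D3(BJ)/def2-SVP, in electronic energy in the gas phase, raises the barrier, counted from the separated molecules, by 9.9 kcal/mol. In the next column, going from B3LYP-D3(BJ)/def2-SVP to B3LYP/def2-SVP//B3LYP-D3(BJ)/def2-SVP, in electronic energy in the gas phase, raises the barrier, counted from the separated molecules, by 6.8 kcal/mol. We then change the basis set again, and going from B3LYP-D3(BJ)/def2-SVP to B3LYP-D3(BJ)/def2-TZVP//B3LYP-D3(BJ)/def2-SVP, in electronic energy in the gas phase, raises the barrier, counted from the separated molecules, by 4.5 kcal/mol. Moving on to another name of level, going from B3LYP-D3(BJ)/def2-SVP to PBE0-D3(BJ)/def2-SVP//B3LYP-D3(BJ)/def2-SVP, in electronic energy in the gas phase, lowers the barrier, counted from the separated molecules, by 2.2 kcal/mol. In the final column, going from B3LYP-D3(BJ)/def2-SVP to ωB97M-V/def2-TZVP//B3LYP-D3(BJ)/def2-SVP, in electronic energy in the gas phase, raises the barrier, counted from the separated molecules, by 8.0 kcal/mol.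

Now we write down the barriers themselves, keeping the columns in their order. In the calculation, one set of structures, the saddle point and the minima on both sides as optimised at B3LYP-D3(BJ)/def2-SVP, gives a barrier in electronic energy above the separated molecules in the gas phase of 22.6 kcal/mol at B3LYP-D3(BJ)/def2-SVP, 32.5 kcal/mol at B3LYP/6-31G(d), 29.4 kcal/mol at B3LYP/def2-SVP, 27.1 kcal/mol at B3LYP-D3(BJ)/def2-TZVP, 20.4 kcal/mol at PBE0-D3(BJ)/def2-SVP and 30.6 kcal/mol at ωB97M-V/def2-TZVP.

That leaves the two ends of the step, and we go through the same columns once more. The calculation has a 5.8 kcal/mol reaction energy at B3LYP-D3(BJ)/def2-SVP in the gas phase, in electronic energy, between the separate, relaxed molecules of the two sides. Beside it we write a 6.5 kcal/mol reaction energy at B3LYP/6-31G(d)//B3LYP-D3(BJ)/def2-SVP in the gas phase, in electronic energy, between the separate, relaxed molecules of the two sides and a 5.9 kcal/mol reaction energy at B3LYP/def2-SVP//B3LYP-D3(BJ)/def2-SVP in the gas phase, in electronic energy, between the separate, relaxed molecules of the two sides. The board then carries a 6.3 kcal/mol reaction energy at B3LYP-D3(BJ)/def2-TZVP//B3LYP-D3(BJ)/def2-SVP in the gas phase, in electronic energy, between the separate, relaxed molecules of the two sides and a 6.0 kcal/mol reaction energy at PBE0-D3(BJ)/def2-SVP//B3LYP-D3(BJ)/def2-SVP in the gas phase, in electronic energy, between the separate, relaxed molecules of the two sides. Its final entry is a 5.7 kcal/mol reaction energy at ωB97M-V/def2-TZVP//B3LYP-D3(BJ)/def2-SVP in the gas phase, in electronic energy, between the separate, relaxed molecules of the two sides.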